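In `COC[C:6](=[O:9])[C:2](C)=[C:4](C)[CH3:5]>>COC/[C:6]([OH:9])=[C:2](\C)[C:4](C)=[CH2:5]`, the bond to be made is H5-O9 and the bond to be broken is H5-C5. The step drawn here, read from left to right, is a [1,5] sigmatropic shift of hydrogen from a methyl group, cis to the carbonyl group, to the oxygen of an enone or enal, giving a dienol. The reactant is a ketone whose carbonyl carbon C6, doubly bonded to O9, carries a methoxymethyl group on one side and the alkene carbon C2 on the other. C2 bears a methyl group and is doubly bonded to C4. C4 bears two methyl groups, and the carbon of one of them, C5, is the carbon that holds H5. The hydrogen H5 leaves C5 and arrives at O9, and the three atoms C4, C2 and C6 link the two ends of the shift. The step involves one molecule and no other reagent, and both species are neutral isomers. In the product, O9 bears the former H5 as a hydroxyl group and C6-O9 drops to a single bond, C2-C6 rises to a double bond, C4-C2 drops to a single bond, C5-C4 rises to a double bond, and C5 is a methylene end. Barriers from the reactant at its lowest located minimum, in electronic energy, in the gas phase, on geometries optimised at B3LYP-D3(BJ)/def2-SVP. At B3LYP/def2-SVP this step's barrier is 26.6 kcal/mol, at B3LYP-D3(BJ)/def2-SVP 26.2 kcal/mol: a move by -0.4 kcal/mol. In its class the 225 steps computed alike have a median move of -0.3 kcal/mol; the middle eight tenths reach from -0.6 kcal/mol to +0.2 kcal/mol: this step lies inside that span. Little comes from the class's median move, -0.3 kcal/mol, so look to the allowance; take the barrier at B3LYP/def2-SVP of a next step computed alike and add the median of its class; the barrier at B3LYP-D3(BJ)/def2-SVP should lie within 0.5 kcal/mol of that: in eight of ten cases or more a counted step stayed within the allowance. Taken as it is, this step's barrier at B3LYP/def2-SVP misses the one at B3LYP-D3(BJ)/def2-SVP by 0.4 kcal/mol; the sum comes to 26.3 kcal/mol with the median, 0.1 kcal/mol away: within the allowance. This step is one of the 225 steps counted.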